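Note to self on this one. Straight off the drawing `CCC(=O)[C:6](/[CH:9]=[CH:7]\[CH:4]=[CH:3]\C)=[C:1]=O>>CCC(=O)[C:6]1=[CH:9][CH:7]=[CH:4][C@@H:3](C)[C:1]1=O`: the chain end C3 carries a methyl group, and the ketene carbon C1 stands next to C6, which carries a propanoyl group. As drawn, from left to right, this step is a six-electron ring closure of a dienylketene to a cyclohexa-2,4-dienone.

The left side is one open-chain molecule, a ketene in which C6 is also the start of a carbon chain with two double bonds, C9-C7 and C4-C3. The C9-C7 double bond is drawn cis, with C6 and C4 on the same side of it. The right side is also one molecule, a six-membered ring ketone with a propanoyl group as its side chain.

The one new bond on the product side is C1-C3, which joins the ketene carbon to the chain end and closes the ring. C1-C6 drops to a single bond, and C1 becomes the ring ketone carbon. C9-C7 drops to a single bond; C4-C3 drops to a single bond. C6-C9 rises to a double bond; C7-C4 rises to a double bond. The propanoyl group on C6 now stands on the C6-C9 double bond of the ring. C3 starts as a double-bond carbon and ends as a saturated ring carbon, a stereocentre drawn in one configuration.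

The class is one in which one molecule becomes another; the geometries, the harmonic frequencies and the energies all come from one level, B3LYP-D3(BJ)/def2-SVP in the gas phase; both reaction energies are taken between the reactant and the product, each at its lowest located minimum, the reactant side's energy being taken off the product side's; each species counts as an ideal gas at 1 atm, 298.15 K. This step's reaction energy is -20.7 kcal/mol in electronic energy and -17.1 kcal/mol in free energy: a correction of +3.6 kcal/mol. Zero-point energy and thermal enthalpy give +0.9 kcal/mol of the correction, the entropy term +2.7 kcal/mol. Taking every class together, over 14,077 computed steps in which one molecule becomes another, none larger than 26 non-hydrogen atoms, around a median of 0.0 kcal/mol, four in five of the corrections lie from -1.7 kcal/mol to +2.8 kcal/mol; where no class is known, nothing is added to the electronic reaction energy; keep a margin of 2.8 kcal/mol. In this one class 127 steps are counted: median correction +3.4 kcal/mol, four fifths of them between +2.6 kcal/mol and +4.3 kcal/mol; this step's own correction lies inside that range. On a further step of the class the estimate of the reaction energy in free energy is its electronic reaction energy plus 3.4 kcal/mol, give or take 0.9 kcal/mol, as far as that range reaches from the median; a margin here is on the correction alone, not on the reaction energy's own accuracy. Here the rule by the count of molecules leaves -20.7 kcal/mol as it stands, and the calculation gives -17.1 kcal/mol: a gap of 3.6 kcal/mol, outside that rule's margin of 2.8 kcal/mol. The class's rule on this step: -20.7 kcal/mol plus 3.4 kcal/mol gives -17.3 kcal/mol, 0.2 kcal/mol from the computed -17.1 kcal/mol, inside the class's margin of 0.9 kcal/mol; the nearer estimate is the class's.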